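`N#Cc1ccc([C@H]2C[C@@H:6]3[CH:2]=[CH:1][C@H:4]2[C:7](=O)[O:8]3)cc1>>O=[C:7]=[O:8].N#Cc1ccc([C@H]2C[CH:6]=[CH:2][CH:1]=[CH:4]2)cc1`

`O=[C:7]1[C@H:4]2[C@@H](Oc3ccccc3)C[C@H:6]([CH:2]=[CH:1]2)[O:8]1>>O=[C:7]=[O:8].c1ccc(O[C@H]2C[CH:6]=[CH:2][CH:1]=[CH:4]2)cc1`

One class holds both reactions shown: taken from left to right as drawn, either one is a retro-Diels-Alder loss of carbon dioxide from the bicyclic adduct of a 2-pyrone and an alkene.

The labelled atoms C1, C2, C4, C6, C7 and O8 are joined alike in both reactions, and every change of bonds between the two sides lies among them. The left-hand side of each reaction holds one molecule: a six-membered carbon ring, bridged between C4 and C6 by C7 and O8, with a carbonyl oxygen on C7. The right-hand side holds two molecules: carbon dioxide, made up of C7, O8 and that carbonyl oxygen, and a six-membered carbon ring with no bridge. C4-C7 breaks and C6-O8 breaks. C4-C1 rises to a double bond, C2-C6 rises to a double bond and O8-C7 rises to a double bond, while C1-C2 drops to a single bond.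

One group is changed. The 4-cyanophenyl member carries a 4-cyanophenyl group, attached through a carbon of its benzene ring, and the phenoxy member carries a phenoxy group, attached through its oxygen. On the left-hand side of each member the group stands on an unlabelled ring carbon bonded directly to C4, which places it next to an atom whose bonds change; a ring methylene carbon lies between that carbon and C6. On the right-hand side the group stands on the same carbon of the unbridged ring, next to C4, which is now part of the double bond C4-C1.

Both reaction energies are defined alike: the difference between the separate, relaxed molecules of the two sides, with the left-hand side subtracted; the reaction energies compared are electronic ones, from the single level B3LYP-D3(BJ)/def2-SVP; which member has the lower, that is the more negative, reaction energy is said only for differences above 1.0 kcal/mol; the same structures, those optimised in the gas phase, are used in both media.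

In the gas phase, -3.8 kcal/mol is computed as the reaction energy of the 4-cyanophenyl member, -3.0 kcal/mol as that of the phenoxy member: too close to call, the difference being 0.8 kcal/mol.

Taken in a conductor-like polarizable continuum model of acetonitrile, the reaction energy is 0.2 kcal/mol in the 4-cyanophenyl member's case and 1.3 kcal/mol in the phenoxy member's: the 4-cyanophenyl member is lower in reaction energy by 1.1 kcal/mol.

The difference, the phenoxy member's reaction energy less the 4-cyanophenyl member's, is itself a reaction energy: that of a formal exchange, the phenoxy member's reaction run forwards and the 4-cyanophenyl member's run backwards.

Between the gas phase and the conductor-like model of acetonitrile the shifts in reaction energy are +4.0 kcal/mol for the 4-cyanophenyl member, +4.3 kcal/mol for the phenoxy member; the difference was +0.8 kcal/mol and becomes +1.1 kcal/mol: a change of 0.3 kcal/mol.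

From 109 reactions of this class 107 pairs were formed and counted: one reaction energy shifts by 3.6 kcal/mol and a pair's difference by 0.5 kcal/mol (median sizes); in eight pairs out of ten the difference changes by 0.9 kcal/mol at most; 50 pairs can be ranked in the gas phase, and in the conductor-like model of acetonitrile the ranking is unchanged in 41, reversed in none and lost, as too close, in 9; this pair is one of the pairs counted for the class.

For a pair of the class that was not counted, no correction is applied: the difference in the gas phase is taken over in the conductor-like model of acetonitrile, and eight times out of ten that misses by 0.9 kcal/mol or less; the ranking is kept in 41 of 50 ranked pairs; one reaction energy alone shifts by 3.6 kcal/mol in the median, at least double the 0.5 kcal/mol of a difference; what is measured is the change of medium, not the error of the continuum model.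

Carried over unchanged, this pair's difference would be off by 0.3 kcal/mol, within the 0.9 kcal/mol allowed; and a ranking is possible in the conductor-like model of acetonitrile (the 4-cyanophenyl member lower) but not in the gas phase.

How often such an estimate holds was counted on some computed cases of the class; for further cases it may hold less often.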